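In `CO[C:5]1=[C:9](C2OCCO2)[C@H:7]2CC[C@@H:1]1[C:3]2=[O:4]>>CO[C:5]1=[CH:1]CC[CH:7]=[C:9]1C1OCCO1.[C-:3]#[O+:4]`, a methoxy group sits on C5 and a dioxolane ring is attached to C9 through the carbon that lies between its two oxygens. C5 and C9 are the two ends of the drawn double bond of the starting ketone, and neither carries a hydrogen. C1 stands next to C5 and C7 stands next to C9; each of these two carbons has one hydrogen and one methylene neighbour. C3 is the carbonyl carbon: it is bonded to O4 and to C1 and C7, with no other substituent.

As drawn, from left to right, this step is a cheletropic loss of carbon monoxide from a cyclic ketone to a diene.

Start with the shape of the ketone as drawn. It is bicyclic. A six-membered ring runs through C1, C5, C9, C7 and the two methylene carbons, and C3 bridges C1 and C7, which closes two five-membered rings. The ketone is unsymmetrical: one neighbour of C3 is next to the carbon with the methoxy group, and the other is next to the carbon with the dioxolane ring. C1 and C7 are its two stereocentres as drawn.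

Now the bond changes. Two bonds break, C7-C3 and C1-C3, and this frees the carbonyl unit as carbon monoxide, `[C-:3]#[O+:4]`. That small molecule is drawn with a triple bond between C3 and O4, with the negative formal charge on C3 and the positive one on O4. The six-membered ring stays behind as `CO[C:5]1=[CH:1]CC[CH:7]=[C:9]1C1OCCO1`. In this ring, C5-C1 rises to a double bond, C7-C9 rises to a double bond, and C9-C5 drops to a single bond. The two drawn double bonds of the product share C5 and C9 as their inner carbons, so the methoxy group and the dioxolane ring end up on neighbouring inner carbons of the diene. C1 and C7 are its outer carbons, each still with its hydrogen, and the two methylene carbons still link them. The diene has no stereocentre as drawn. The methoxy group and the dioxolane ring keep all their own bonds as drawn, and they ride along on C5 and C9.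

At B3LYP-D3(BJ)/def2-SVP in the gas phase: electronic energies, counted from the minimum at the reactant end of the path; a bond's progress is the share made of its change in Wiberg bond order between the path's two ends. The barrier comes to 34.9 kcal/mol, the reaction energy to +6.2 kcal/mol. The saddle point in numbers: C7-C3 2.03 Å (bond order 0.44) and C1-C3 2.12 Å (bond order 0.39). At the saddle point the two breaking bonds have come 55% of their way on the mean; its class, 333 steps computed alike, has a median of 58%, with eight of ten from 56% to 60%: this step lies at the lower edge of that span, within a point of its end. Up to a reaction energy of +28.4 kcal/mol, their median, these steps make up the less uphill half, with saddle points at a median of 57%; the other half at 58%: within a point of each other: in this class the two halves do not part; this step is of the less uphill half. Its class beside two others computed alike, in the order of their median reaction energies; each gives that median and the median of how far the bonds have come at the saddle points: 158 steps of the kind a 1,3-dipolar cycloaddition of an azimine to an alkyne: -51.5 kcal/mol, 30%; 45 steps of the kind a 1,3-dipolar cycloaddition of an azimine to an alkene: -26.9 kcal/mol, 39%; this step's own class, 333 steps: +28.4 kcal/mol, 58%. A next step of this step's class has 2 points to allow for around the class's median: eight of ten or more of its steps keep within that.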